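Put the phenoxide oxygen against the carbon that bears chlorine: how long are the two bonds at that carbon at the transition state?

Here is the step as drawn: `c12sc3CCCCCCc3c2[c:4](nc(-c2ccncc2)n1)[Cl:6].c1ccc[c:2](c1)[O-:7]>>[Cl-:6].C1c2c(CCCCC1)sc1nc(n[c:4](c21)[O:7][c:2]1ccccc1)-c1ccncc1`. In kind, the step is an attack of an anion on a halogen-bearing aromatic carbon.

We read the substrate from the inside out. A six-membered ring with two nitrogens is fused to a five-membered ring with one sulfur, and that five-membered ring is fused in turn to an eight-membered carbocycle. A pyridine ring stands on the carbon between the two nitrogens.

Now the reacting atoms. C4 is a ring carbon with three neighbours: a ring nitrogen, a fusion carbon and Cl6. The phenoxide brings O7, which carries the negative charge as drawn and is bonded to C2 of a phenyl ring. On the product side the negative charge belongs to chloride, and O7 bridges C2 and C4. Two things have to happen at C4: C4-O7 forms and Cl6-C4 breaks. We keep the questions open. How much of each bond is there at the saddle point, which partner gives up charge, and how high is the climb?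

Let us look at the saddle point. The optimised structure shows a C4-O7 separation of 1.95 Å and Cl6-C4 at 1.78 Å at the transition state. We set beside these Cl6-C4 at 1.74 Å at the path's reactant end and C4-O7 at 1.34 Å at the end of the path.

A word on terms: GFN2-xTB gave charges and Wiberg bond orders. How far has each bond changed? The computation finds a C4-O7 bond order of 0.36 at the transition state and a Cl6-C4 bond order of 0.90. O7 is bonded to C2 on both sides of the step as drawn. What of that bond? The same structure carries a C2-O7 bond order of 1.23.

Which partner gives up charge? The phenoxide has given up charge at the transition state, and the substrate has taken up charge at the transition state.

We turn to energies, with one convention: the measure is gas-phase free energy (low modes treated after Grimme, at 298 K and 1 atm), from the partners' complex, unless said otherwise. A neural network potential named OrbMol v2 provided both geometries and energies.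

How high is the climb? This step has an 8.0 kcal/mol barrier. Where does the step end, with chloride gone from C4? The calculation puts it at a -23.0 kcal/mol reaction energy between the minima at either end, with the products still together as one complex. One initial conformer stands behind the barrier. The potential imitates ωB97M-V in def2-TZVPD. A correction fitted to DFT on related steps lowered the energy of the saddle point by three tenths of a kcal/mol.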